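`C=C[C:3]#[N+:6][O-:7].O=[N+]([O-])/[CH:2]=[CH:4]/C1CC1>>C=C[C:3]1=[N:6][O:7][C@H:2]([N+](=O)[O-])[C@H:4]1C1CC1`

`C=C[C:3]#[N+:6][O-:7].O=[N+]([O-])/[CH:2]=[CH:4]/C(F)(F)F>>C=C[C:3]1=[N:6][O:7][C@H:2]([N+](=O)[O-])[C@H:4]1C(F)(F)F`

Taken from left to right as drawn, the one reaction is a 1,3-dipolar cycloaddition of a nitrile oxide to an alkene and so is the other.

The one change between the two structures lies in the group on C4: a cyclopropyl group in the cyclopropyl member, a trifluoromethyl group in the trifluoromethyl member. The left-hand side of each reaction holds two separate molecules. One is common to both members: the nitrile oxide, in which C3 carries a vinyl group and a triple bond to N6, and the formally positive N6 is bonded to the formally negative O7. The other is an alkene with a C4-C2 double bond, C2 bearing a nitro group and C4 the changed group. The right-hand side of each reaction holds one molecule, with a five-membered ring of C3, N6, O7, C2 and C4. That ring has two bonds that the left-hand side lacks, C3-C4 and O7-C2. C3-N6 drops to a double bond and C4-C2 drops to a single bond. No pair of bonded atoms is parted, and the formal charges on N6 and O7 are gone. The changed group stands on C4 on both sides, directly on an atom whose bonds change: an alkene carbon on the left-hand side, a ring carbon bonded to C3 and C2 on the right-hand side.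

Right-hand side less left-hand side, taken between the separate, relaxed molecules of the two sides: that is either member's reaction energy; lower means more negative or less positive, and a lower member is named only where the two differ by more than 1.0 kcal/mol; the structures of reactants and products were optimised once, at B3LYP-D3(BJ)/def2-SVP, and both levels use them; the four reaction energies are electronic energies, computed for the gas phase.

The reaction energies at B3LYP-D3(BJ)/def2-SVP are -40.7 kcal/mol (the cyclopropyl member) and -45.7 kcal/mol (the trifluoromethyl member); the difference comes to 5.0 kcal/mol, and the lower value belongs to the trifluoromethyl member.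

For the reaction energy at ωB97M-V/def2-TZVP the calculation returns -48.8 kcal/mol for the cyclopropyl member and -51.7 kcal/mol for the trifluoromethyl member: the trifluoromethyl member is lower in reaction energy by 2.9 kcal/mol.

Run the trifluoromethyl member's reaction forwards and the cyclopropyl member's backwards, on paper: the energy of that exchange is the trifluoromethyl member's reaction energy less the cyclopropyl member's.

Putting ωB97M-V/def2-TZVP in place of B3LYP-D3(BJ)/def2-SVP shifts the cyclopropyl member's reaction energy by -8.1 kcal/mol and the trifluoromethyl member's by -6.0 kcal/mol; with its sign, the difference is -5.0 kcal/mol before and -2.9 kcal/mol after the change, 2.1 kcal/mol apart.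

The count for this class covers 865 pairs built from 961 reactions: a pair's difference changes by a median of 0.5 kcal/mol, against 7.1 kcal/mol for a reaction energy alone, both as sizes; in eight pairs out of ten the change is 1.1 kcal/mol or less; ranking is possible at B3LYP-D3(BJ)/def2-SVP for 624 pairs: at ωB97M-V/def2-TZVP the ranking comes out the same in 542, opposite in none, too close to call in 82; this pair is part of that count.

Looking ahead to the next pair of this class, the difference at B3LYP-D3(BJ)/def2-SVP is kept as the estimate at ωB97M-V/def2-TZVP, with 1.1 kcal/mol either way covering eight cases out of ten; the lower member stays the lower in 542 of 624 pairs that can be ranked; for a single reaction energy the median shift is 7.1 kcal/mol, two times the difference's 0.5 kcal/mol or more; agreement between the two settings is counted; the accuracy of either level is a separate matter.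

This pair's own difference changes by 2.1 kcal/mol between the two settings, outside the rule's 1.1 kcal/mol; the trifluoromethyl member stays the lower member, at B3LYP-D3(BJ)/def2-SVP and at ωB97M-V/def2-TZVP.

How often such an estimate holds was counted on some computed cases of the class; for further cases it may hold less often.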